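The reaction `CC(=O)[N-:7][N+:9](C)=[CH2:4].Cl[C:5]#[CH:6]>>CC(=O)[N:7]1[N:9](C)[CH2:4][C:5](Cl)=[CH:6]1` has two bonds to make: C4-C5 forms, and N7-C6 forms. As drawn, from left to right, this step is a 1,3-dipolar cycloaddition of an azomethine imine to an alkyne. In the azomethine imine, N9 carries a formal positive charge, a methyl group and a double bond to the methylene carbon C4, while its neighbour N7 carries a formal negative charge and an acetyl group. In the alkyne, a triple bond joins C5, which bears chlorine, to C6, which bears hydrogen. The methylene carbon C4 bonds to the chlorine-bearing C5, and N7 bonds to the hydrogen-bearing C6. C4-N9 drops to a single bond, and C5-C6 is drawn as a double bond in the product. The product is an uncharged five-membered ring, in which C4 is a methylene group between N9 and C5, and C6 stands between C5 and N7. Nothing was optimised in a solvent model: the gas-phase geometries are kept, and the energy in such a model is computed on them as they are; the zero of every barrier is the separated molecules; all barriers rest on electronic energies from B3LYP-D3(BJ)/def2-SVP. In a conductor-like polarizable continuum model of acetonitrile this step's barrier is 9.1 kcal/mol; in the SMD (solvation model based on density) continuum model of acetonitrile it is 7.5 kcal/mol: the change of model shifts the barrier by -1.6 kcal/mol. Taking the 207 counted steps of the class together, the median of the shifts is -0.7 kcal/mol, and -1.3 kcal/mol to -0.3 kcal/mol is the span of eight in ten; this step is one of the counted; it lies below that span. As for a further step of this class, take 0.7 kcal/mol off the value in the conductor-like model of acetonitrile, and the result estimates that step's barrier in the SMD model of acetonitrile, the margin being 0.6 kcal/mol (so far does the span reach from its median); such a margin leaves each model's own error aside; more than half of the median shift is margin here (0.6 kcal/mol of 0.7 kcal/mol): the direction carries to a further step, the size much less so. Worked through for this step, 9.1 kcal/mol less 0.7 kcal/mol equals 8.4 kcal/mol, beside 7.5 kcal/mol computed in the SMD model of acetonitrile, so that 0.9 kcal/mol lies between the two, outside the margin; had nothing been taken off, 1.6 kcal/mol would lie between the two.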